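Which bonds have to be made and broken in `C[C@H:8]1[C:4](=[O:5])[CH2:9][CH:7]=[C:3]1c1ccccc1>>C/[CH:8]=[C:3](\c1ccccc1)[CH:7]=[CH2:9].[C-:4]#[O+:5]`? C8-C4 and C9-C4 break, and these are the only two bonds lost outright. No bond forms between atoms that stand apart in the reactant. The other changes are changes of order: C8-C3 rises to a double bond, C7-C9 rises to a double bond, C3-C7 drops to a single bond, and C4-O5 rises to a triple bond.

What does the reactant look like around these bonds? `C[C@H:8]1[C:4](=[O:5])[CH2:9][CH:7]=[C:3]1c1ccccc1` is a ketone with a five-membered ring. Going round the ring from the carbonyl carbon C4, one meets C8, C3, C7 and C9, and C9 is joined back to C4. C8 carries a methyl group and a hydrogen and is the one stereocentre. C3 carries the phenyl group and shares the ring double bond with C7. C9 is a methylene group, and O5 is the carbonyl oxygen on C4.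

What leaves? C4 is bonded to C8, C9 and O5 and to nothing else. With C8-C4 and C9-C4 broken, C4 and O5 stand alone as carbon monoxide, `[C-]#[O+]`. One molecule becomes two.

What remains? The four carbons C8, C3, C7 and C9 stay linked in that order as an open chain, the diene `[CH2:9]=[CH:7]/[C:3](=[CH:8]/C)c1ccccc1`. The methyl group stays on C8 and the phenyl group stays on C3, and no hydrogen moves. C9 is now a methylene end. In the diene, C8 is a doubly bonded carbon with one methyl group and one hydrogen, and the stereocentre of the reactant is gone.

Do the drawn electron pairs balance? Three pairs are given up, at C8-C4, C9-C4 and C3-C7, and three are taken up, at C8-C3, C7-C9 and C4-O5.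

How high is the barrier to breaking C8-C4 and C9-C4?

No structure was relaxed in a solvent: each number there rests on single points at the gas-phase geometries and is set against the gas phase; energies are electronic, at B3LYP-D3(BJ)/def2-SVP, the barrier counted from the minimum at the reactant end of the path; 0.5 kcal/mol or less counts as about the same. The calculation finds a barrier of 53.7 kcal/mol in the gas phase. Acetonitrile raises the barrier by 2.2 kcal/mol in the conductor-like model and raises it by 3.5 kcal/mol in SMD. Toluene raises the barrier by 1.2 kcal/mol in the conductor-like model and raises it by 2.6 kcal/mol in SMD. Acetonitrile leaves the barrier 1.0 kcal/mol above where toluene leaves it, both in the conductor-like model.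

The charges are IAO charges. The labelled atoms, as drawn, are the ring atoms C3, C4, C7, C8 and C9 and the carbonyl oxygen O5; at them C8-C4 breaks, C9-C4 breaks, C8-C3 rises to a double bond, C7-C9 rises to a double bond, C3-C7 drops to a single bond and C4-O5 rises to a triple bond. The labelled atoms bear 0.38 e less charge, whatever its sign, at the transition state than at the reactant end of the path. Of every 100 of the 7,221 steps computed alike whose labelled atoms bear over 0.10 e less charge, signs aside, at the transition state, acetonitrile in the conductor-like model lowers the barrier in 31, leaves it about the same in 37 and raises it in 32: this step is one of the 32 with the higher barrier; in SMD acetonitrile raises this step's barrier.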